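As drawn, `Cl[C:8](=[CH2:1])[CH2:3][CH2:5][C:2](Cl)=[CH2:6]` is a chain of six carbons with a terminal methylene at each end, C1 and C6. The two inner alkene carbons, C8 and C2, each bear a chlorine. Between them lie the two saturated methylene groups C3 and C5.

What must happen? C1-C6 forms and C3-C5 breaks. C8-C3 rises to a double bond and so does C5-C2, while C1-C8 drops to a single bond and C2-C6 drops to a single bond. At the transition state the reacting atoms form a ring of six atoms in the chair shape. The product `Cl[C:8]([CH2:1][CH2:6][C:2](Cl)=[CH2:5])=[CH2:3]` again carries each chlorine on an inner alkene carbon.

What would one expect for the energy balance? The forecaster reasoned that both sides are the same compound with other labels, so that the reaction energy should vanish by symmetry.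

How high should the climb be? The forecaster assumed that the unsubstituted diene would set the scale. It reasoned that chlorine at the two chlorine-bearing ring positions should stabilise the developing allylic character somewhat (probably a mistake, as C8 and C2 are the middle carbons of the allyl units, where chlorine would stabilise diyl character instead), so that the barrier would come down from that of the parent. The forecaster thought that the chair would keep the chlorines apart at no extra cost.

A convention comes next: barriers are counted from the reactant at its lowest located minimum; unless something else is named they are given in electronic energy, in the gas phase, at ωB97M-V/def2-TZVP//B3LYP-D3(BJ)/def2-SVP. The saddle point stands at a 35.1 kcal/mol barrier in electronic energy above the reactant at its lowest located minimum at ωB97M-V/def2-TZVP//B3LYP-D3(BJ)/def2-SVP in the gas phase. On the height, the blind forecast of 30.0 kcal/mol for the barrier in electronic energy above the reactant at its lowest located minimum at ωB97M-V/def2-TZVP//B3LYP-D3(BJ)/def2-SVP in the gas phase came out 5.1 kcal/mol too low. The blind forecast of 0.0 kcal/mol for the reaction energy in electronic energy between the separate, relaxed molecules of the two sides at ωB97M-V/def2-TZVP//B3LYP-D3(BJ)/def2-SVP in the gas phase came out exactly right, which counts as a hit.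

Which number appears with another kind of energy? With zero-point energy, going from electronic energy to electronic energy with zero-point energy at B3LYP-D3(BJ)/def2-SVP in the gas phase moves the barrier, counted from the reactant at its lowest located minimum, by 0.2 kcal/mol, which counts as about the same. For enthalpy, going from electronic energy to enthalpy at B3LYP-D3(BJ)/def2-SVP in the gas phase moves the barrier, counted from the reactant at its lowest located minimum, by 0.9 kcal/mol, which counts as about the same. For free energy, going from electronic energy to free energy (harmonic, 1 atm) at B3LYP-D3(BJ)/def2-SVP in the gas phase raises the barrier, counted from the reactant at its lowest located minimum, by 1.3 kcal/mol. With the low modes treated otherwise, going from electronic energy to free energy (low modes after Grimme, 1 atm) at B3LYP-D3(BJ)/def2-SVP in the gas phase moves the barrier, counted from the reactant at its lowest located minimum, by 0.6 kcal/mol, which counts as about the same.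

The standard state of a free energy for a dissolved species fixes every solute at one mole per litre, where the gas convention fixes a pressure of one atmosphere. In that state the calculation finds a 36.4 kcal/mol barrier in free energy (harmonic, 1 M) above the reactant at its lowest located minimum at ωB97M-V/def2-TZVP//B3LYP-D3(BJ)/def2-SVP in the gas phase.

What do other levels give on the same geometries? Side by side, the barrier in electronic energy above the reactant at its lowest located minimum in the gas phase, always with the saddle point and the minima on both sides as optimised at B3LYP-D3(BJ)/def2-SVP, comes to 30.1 kcal/mol at B3LYP-D3(BJ)/def2-SVP, 31.2 kcal/mol at M06-2X/6-31G(d), 33.2 kcal/mol at M06-2X/def2-TZVP, 33.4 kcal/mol at ωB97X-D/6-311+G(d,p) and 35.1 kcal/mol at ωB97M-V/def2-TZVP.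

What does a surrounding medium do? For acetonitrile, going from the gas phase to a conductor-like polarizable continuum model of acetonitrile at B3LYP-D3(BJ)/def2-SVP, in electronic energy, moves the barrier, counted from the reactant at its lowest located minimum, by 0.2 kcal/mol, which counts as about the same, and going from the gas phase to the SMD (solvation model based on density) continuum model of acetonitrile at B3LYP-D3(BJ)/def2-SVP, in electronic energy, lowers the barrier, counted from the reactant at its lowest located minimum, by 1.3 kcal/mol. For toluene, going from the gas phase to a conductor-like polarizable continuum model of toluene at B3LYP-D3(BJ)/def2-SVP, in electronic energy, moves the barrier, counted from the reactant at its lowest located minimum, by 0.1 kcal/mol, which counts as about the same, and going from the gas phase to the SMD (solvation model based on density) continuum model of toluene at B3LYP-D3(BJ)/def2-SVP, in electronic energy, lowers the barrier, counted from the reactant at its lowest located minimum, by 1.2 kcal/mol.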